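Bonds made and broken in `CC(O)([C:5](O)=[O:4])[CH2:9][CH:7](C)[CH3:3]>>CC1(O)[C:5](O)([OH:4])[CH2:9]1.C[CH:7]=[CH2:3]`: C9-C5 and O4-H3 form, C7-C9 and C3-H3 break. Worth reading the drawing slowly, because the labels are easy to mix up. C5 is the carboxyl carbon, carrying the carbonyl oxygen O4 and a hydroxy group. It hangs on a quaternary carbon that also bears a methyl group, a hydroxy group and the methylene C9. C9 links that carbon to C7, a methine with one methyl group of its own and the methyl carbon C3, and H3 sits on C3.

On the product side, C5-O4 drops to a single bond and C7-C3 rises to a double bond. C9 stays bonded to the quaternary carbon and gains C5 as a neighbour, so a three-membered ring closes. C5 ends up with two hydroxy groups, one of them made of O4 and H3. C7 and C3 leave with the remaining methyl group as a three-carbon alkene.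

At the saddle point of this step the reacting atoms form a ring of six atoms: C5, O4, H3, C3, C7 and C9. That saddle point and the minima on both sides were optimised at B3LYP-D3(BJ)/def2-SVP. The other levels, B3LYP/def2-SVP, M06-2X/def2-TZVP and ωB97M-V/def2-TZVP, are single points on those geometries. Open for these notes: how high is this saddle point at each level, how far apart do the levels put it, and what does the reaction energy come to?

One convention before any energy: what follows is electronic energy at B3LYP-D3(BJ)/def2-SVP in the gas phase wherever nothing else is named, with each barrier counted from the minimum at the reactant end of the path. Shifts come ahead of barriers here. Start with the dispersion term: at B3LYP-D3(BJ)/def2-SVP, in electronic energy, the D3(BJ) dispersion term raises the barrier, counted from the minimum at the reactant end of the path, by 1.1 kcal/mol. Next, a separate single point: going from B3LYP-D3(BJ)/def2-SVP to M06-2X/def2-TZVP//B3LYP-D3(BJ)/def2-SVP, in electronic energy in the gas phase, raises the barrier, counted from the minimum at the reactant end of the path, by 3.9 kcal/mol. The remaining single point brings a shift of its own: going from B3LYP-D3(BJ)/def2-SVP to ωB97M-V/def2-TZVP//B3LYP-D3(BJ)/def2-SVP, in electronic energy in the gas phase, raises the barrier, counted from the minimum at the reactant end of the path, by 5.4 kcal/mol.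

Now the barriers themselves, in that same order. The optimisation itself yields a barrier in electronic energy above the minimum at the reactant end of the path at B3LYP-D3(BJ)/def2-SVP in the gas phase that comes to 93.8 kcal/mol. With the dispersion term left out, the step has a barrier in electronic energy above the minimum at the reactant end of the path at B3LYP/def2-SVP//B3LYP-D3(BJ)/def2-SVP in the gas phase that comes to 92.7 kcal/mol. The next single point comes out with a barrier in electronic energy above the minimum at the reactant end of the path at M06-2X/def2-TZVP//B3LYP-D3(BJ)/def2-SVP in the gas phase that comes to 97.7 kcal/mol. The remaining one lands on a barrier in electronic energy above the minimum at the reactant end of the path at ωB97M-V/def2-TZVP//B3LYP-D3(BJ)/def2-SVP in the gas phase that comes to 99.2 kcal/mol.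

The two ends of the path are the open item left. The optimisation itself yields a 55.4 kcal/mol reaction energy in electronic energy between the minima at the two ends of the path at B3LYP-D3(BJ)/def2-SVP in the gas phase. With the dispersion term left out, the step has a 51.4 kcal/mol reaction energy in electronic energy between the minima at the two ends of the path at B3LYP/def2-SVP//B3LYP-D3(BJ)/def2-SVP in the gas phase. The two remaining single points come out with a 51.5 kcal/mol reaction energy in electronic energy between the minima at the two ends of the path at M06-2X/def2-TZVP//B3LYP-D3(BJ)/def2-SVP in the gas phase and a 53.8 kcal/mol reaction energy in electronic energy between the minima at the two ends of the path at ωB97M-V/def2-TZVP//B3LYP-D3(BJ)/def2-SVP in the gas phase.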